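Describe the path of the step `C[CH:7]=[N+:9]=[N-:2].C1COC([C:8]#[CH:4])O1>>C[C@@H:7]1[N:9]=[N:2][CH:4]=[C:8]1C1OCCO1`, and state how high its barrier is and where its transition state lies.

At the reactant end stand two separate molecules. One is `C[CH:7]=[N+:9]=[N-:2]`. Its carbon C7 carries a methyl group and one hydrogen and is doubly bonded to N9, and N9 is doubly bonded to the terminal nitrogen N2; N9 bears the formal positive charge and N2 the formal negative one. The other is `C1COC([C:8]#[CH:4])O1`. Its carbons C8 and C4 are joined by a triple bond; C4 carries one hydrogen, and C8 carries a five-membered ring that holds two oxygen atoms, both of them bonded to the ring carbon attached to C8.

The drawn product is `C[C@@H:7]1[N:9]=[N:2][CH:4]=[C:8]1C1OCCO1`. Reading the two sides against each other, two bonds form: C7-C8 and N2-C4. They close a new five-membered ring made of C7, N9, N2, C4 and C8. In that ring C7-N9 drops to a single bond, and C8-C4 is drawn as a double bond where the alkyne has a triple bond. N9-N2 is drawn double on both sides. The drawn product has no formal charges, and in it C7 is a stereocentre bearing the methyl group and one hydrogen.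

The step drawn here, read from left to right, is a 1,3-dipolar cycloaddition of a diazo compound to an alkyne.

Two conventions apply to the numbers. Unless something else is named, an energy here is an electronic energy at B3LYP-D3(BJ)/def2-SVP in the gas phase and a barrier is counted from the complex of the two partners. By bond order is meant the Wiberg bond order in the IAO basis.

Along the path, the atoms to watch are C7 with C8 and N2 with C4, the pairs that the new bonds join. 25% of the way along the stretch of the path in which the bonds change, the electronic energy at B3LYP-D3(BJ)/def2-SVP in the gas phase lies 13.2 kcal/mol above the complex of the two partners; C7-C8 measures 2.35 Å (bond order 0.20), N2-C4 measures 2.43 Å (0.18).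

How high is the barrier between the two ends? The calculation gives a barrier that comes to 13.8 kcal/mol above the complex of the two partners, in electronic energy at B3LYP-D3(BJ)/def2-SVP in the gas phase. Beside it stands a barrier that comes to 15.3 kcal/mol above the complex of the two partners, in electronic energy at ωB97M-V/def2-TZVP//B3LYP-D3(BJ)/def2-SVP in the gas phase.

Where on the path does the transition state lie? The transition state is reached at 31% of the stretch of the path in which the bonds change.

How far have the bond changes come at that point? Judged by how far the bond changes have come at the transition state, 25% on average (under 40% early, over 60% late), the transition state is early; the per cent of the stretch says where it lies on the way, which is another measure. The path has a single stage.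

Now return to C7-C8 and N2-C4, the two bonds of the new ring. 99% of the way along the stretch of the path in which the bonds change, the electronic energy at B3LYP-D3(BJ)/def2-SVP in the gas phase lies 43.2 kcal/mol below the complex of the two partners; C7-C8 measures 1.54 Å (bond order 0.98), N2-C4 measures 1.56 Å (1.01). At 99% of that stretch the path is not yet at its end: the energy there lies 10.4 kcal/mol above the minimum at the product end of the path. The step has a -53.6 kcal/mol reaction energy between the minima at the two ends of the path, in electronic energy at B3LYP-D3(BJ)/def2-SVP in the gas phase.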